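The forecaster could see the two reactants, `C#C` and `OO`, the two products, `[H][H]` and `C#COO`, the list of changing bonds, and the level and medium at which an answer was wanted. It could see no energy, no distance and no bond order from the calculation. The labelled reaction is `C#[CH:6].O[OH:4]>>[H][H].C#[C:6][O:4]O`. Read off the drawing, C6-H6 breaks and O4-H4 breaks, while O4-C6 forms and H4-H6 forms. The four reacting atoms O4, H4, H6 and C6 make up a ring of four at the transition state.

From these structures the forecaster reasoned that an exchange of this four-centre kind would demand a tight cyclic arrangement. It reasoned that both hydrogens would be held between partners that each keep a partial hold on them. The forecaster thought that polarity would offer little help, since it judged both bonds to hydrogen to be covalent and only weakly acidic. The barrier was therefore expected to be very high. On the look of the transition state, the forecaster argued that two firm bonds to hydrogen would be given up for a bond to a peroxide oxygen that it thought weak. It concluded that the saddle point should come late. The carbon-oxygen bond was expected to be fairly well formed there, though at a distance longer than that of a finished single bond. The oxygen-hydrogen bond was expected to be considerably stretched.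

Geometry comes before energy in what the calculation gives. The ring at the saddle point shows 1.14 Å for H4-H6 and 1.45 Å for O4-C6 and 1.29 Å for C6-H6 and 1.29 Å for O4-H4 at the transition state. A distance alone does not say how much of a bond is present, and for that a definition is needed: the charges are IAO charges and the bond orders are of Wiberg's kind, in the IAO basis, at B3LYP-D3(BJ)/def2-SVP on the data set's geometries. For the two forming bonds, the bond order of O4-C6 at the transition state, 0.88, is larger than that of H4-H6, 0.27. For the two breaking bonds, the bond order of O4-H4 at the transition state, 0.43, is smaller than that of C6-H6, 0.49. Expressed as shares of each bond's change, O4-C6 has made 75% of its change in bond order at the transition state, and H4-H6 has made 27% of its change in bond order. The two bonds to hydrogen that are given up can be set side by side: O4-H4 and C6-H6 are about equally far along at the transition state. Across the whole ring, on average the four forming and breaking bonds stand at 50% of their change in bond order at the transition state. The charges on the ring atoms were also evaluated; the calculation gives O4 with a charge of -0.20 e and H4 with a charge of 0.17 e.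

The question of height needs a convention, which is this: what follows is electronic energy at B3LYP-D3/TZVP in the gas phase wherever nothing else is named, with each barrier counted from the separate reactants, each as the data set optimised it on its own. Bond orders and charges are ours, at B3LYP-D3(BJ)/def2-SVP on the geometries of the RGD1 data set; the energies are that set's own, at B3LYP-D3/TZVP; the set assigned the saddle point to this reaction with a trained classifier, and it reports no path followed from it at a DFT level. What is shown below is thus bounded by that assignment. For the forward direction the calculation gives a barrier of 90.6 kcal/mol in electronic energy at B3LYP-D3/TZVP in the gas phase (above the separate reactants, each as the data set optimised it on its own). Between the two sides it gives a reaction energy in electronic energy at B3LYP-D3/TZVP in the gas phase (between the molecules of the two sides, each as the data set optimised it on its own) that comes to 24.9 kcal/mol. For the way back it gives a reverse barrier in electronic energy at B3LYP-D3/TZVP in the gas phase (above the separate products, each as the data set optimised it on its own) that comes to 65.8 kcal/mol.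

The verdicts can now be taken item by item. On the barrier: the blind forecast of 92.0 kcal/mol for the barrier in electronic energy at B3LYP-D3/TZVP in the gas phase (above the separate reactants, each as the data set optimised it on its own) was 1.4 kcal/mol too high, which counts as a hit. On the breaking bond at oxygen: the blind forecast of 1.30 Å for O4-H4 at the transition state was 0.01 Å too long, which counts as a hit. On the forming bond at carbon: the forecast of 1.78 Å for O4-C6 was 0.33 Å too long. On the position of the saddle point: the blind forecast that the transition state would be late does not hold: the saddle point is central.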